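How far does the barrier of this step differ from one level of theory to another?

Begin with the ring of atoms in which the bonds change: at the saddle point of `FC(F)(F)[C:6]([CH2:4][CH2:7][C:8](c1ccccc1)=[CH2:5])=[CH2:9]>>FC(F)(F)[C:6](=[CH2:4])[CH2:9][CH2:5][C:8](c1ccccc1)=[CH2:7]`, six reacting atoms, C5, C9, C6, C4, C7 and C8, form a ring with the shape of a chair. On the left, C6 carries the trifluoromethyl group and C8 carries the phenyl ring, and C4 and C7 link the two. C5-C9 forms and C7-C4 breaks. C8-C7 rises to a double bond, C4-C6 rises to a double bond, C5-C8 drops to a single bond and C6-C9 drops to a single bond. Stripped of the labels, the two sides are the same molecule.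

As drawn, from left to right, this step is a Cope rearrangement.

The saddle point and the minima on both sides were optimised at B3LYP-D3(BJ)/def2-SVP, and every other level is a single point on those geometries. What does going from that level to each of the others do to the barrier of this one saddle point? Which way does each shift go, and by how much? What height does the barrier have at each level, and what reaction energy?

Barriers are counted from the reactant at its lowest located minimum; unless something else is named they are given in electronic energy, in the gas phase, at B3LYP-D3(BJ)/def2-SVP. The other two levels are taken one basis set at a time, shifts ahead of barriers. For the first of them, in electronic energy in the gas phase, the change from B3LYP-D3(BJ)/def2-SVP to B3LYP-D3(BJ)/6-31G(d)//B3LYP-D3(BJ)/def2-SVP moves the barrier, counted from the reactant at its lowest located minimum, by 0.5 kcal/mol, which counts as about the same. For the second, in electronic energy in the gas phase, the change from B3LYP-D3(BJ)/def2-SVP to B3LYP-D3(BJ)/def2-TZVP//B3LYP-D3(BJ)/def2-SVP raises the barrier, counted from the reactant at its lowest located minimum, by 1.8 kcal/mol.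

Now the barriers themselves, in the same order, with the level of the geometries in front. The calculation gives a barrier of 26.4 kcal/mol in electronic energy above the reactant at its lowest located minimum at B3LYP-D3(BJ)/def2-SVP in the gas phase. The first single point yields a barrier of 25.9 kcal/mol in electronic energy above the reactant at its lowest located minimum at B3LYP-D3(BJ)/6-31G(d)//B3LYP-D3(BJ)/def2-SVP in the gas phase. The second yields a barrier of 28.2 kcal/mol in electronic energy above the reactant at its lowest located minimum at B3LYP-D3(BJ)/def2-TZVP//B3LYP-D3(BJ)/def2-SVP in the gas phase.

The reaction energies come in the same order. The level of the geometries has a reaction energy of 0.0 kcal/mol in electronic energy between the separate, relaxed molecules of the two sides at B3LYP-D3(BJ)/def2-SVP in the gas phase. The first single point has a reaction energy of 0.0 kcal/mol in electronic energy between the separate, relaxed molecules of the two sides at B3LYP-D3(BJ)/6-31G(d)//B3LYP-D3(BJ)/def2-SVP in the gas phase. The second has a reaction energy of 0.0 kcal/mol in electronic energy between the separate, relaxed molecules of the two sides at B3LYP-D3(BJ)/def2-TZVP//B3LYP-D3(BJ)/def2-SVP in the gas phase.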